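`Fc1ccc([C:5]#[N+:6][O-:2])cc1.C[C:8](C(F)(F)F)=[CH2:7]>>C[C@@:8]1(C(F)(F)F)[O:2][N:6]=[C:5](c2ccc(F)cc2)[CH2:7]1`

`Fc1ccc([C:5]#[N+:6][O-:2])cc1.C[C:8](C)=[CH2:7]>>C[C:8]1(C)[O:2][N:6]=[C:5](c2ccc(F)cc2)[CH2:7]1`

Read from left to right, both reactions drawn here are of one class: each is a 1,3-dipolar cycloaddition of a nitrile oxide to an alkene.

The nitrile oxide is common to both reactions: in the trifluoromethyl member and in the methyl member, C5 is triply bonded to N6, N6 carries a formal positive charge and is bonded to O2, O2 carries a formal negative charge, and C5 bears a benzene ring with a fluorine atom para to it. The partner in each is an alkene whose double bond is C7-C8, with C7 a methylene end and C8 carrying a methyl group. In both reactions two bonds form, C5-C7 and O2-C8, and these join the two ends of the nitrile oxide to the two ends of the alkene. No bond breaks as drawn. C7-C8 drops to a single bond, and C5-N6, triple in the reactant, is a double bond in the product.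

The one change lies in the second substituent on C8: a trifluoromethyl group in the trifluoromethyl member, a methyl group in the methyl member. It stands directly on C8, an atom that gains a bond. Each product is a ring of five atoms, O2, N6, C5, C7 and C8, with the fluorinated benzene ring on C5. In the trifluoromethyl member's product, C8 bears a methyl group and the trifluoromethyl group and is drawn with one configuration; in the methyl member's product, C8 bears two methyl groups.

Every barrier below is an electronic energy at B3LYP-D3(BJ)/def2-SVP; a barrier means, for both members, the height above the separated molecules; no structure is optimised anew in the solvent model: the geometries are the gas-phase ones; which barrier is the lower is said only for gaps over 1.0 kcal/mol.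

In the gas phase, the trifluoromethyl member has a barrier of 7.9 kcal/mol and the methyl member one of 8.2 kcal/mol; with 0.3 kcal/mol between the two, the barriers are too close to call.

For the trifluoromethyl member the barrier in a conductor-like polarizable continuum model of acetonitrile is 8.7 kcal/mol, for the methyl member it is 9.8 kcal/mol; the gap is 1.1 kcal/mol, and the lower barrier is the trifluoromethyl member's.

With the change of medium the trifluoromethyl member's barrier moves by +0.8 kcal/mol and the methyl member's by +1.6 kcal/mol; with its sign, as the methyl member's barrier less the trifluoromethyl member's, the gap reads +0.3 kcal/mol and then +1.1 kcal/mol: a move of 0.8 kcal/mol.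

Across 781 counted pairs of 884 reactions in this class, barriers move by 1.6 kcal/mol in the median, gaps by 0.3 kcal/mol, each taken without its sign; in eight of ten pairs the gap moves by 0.7 kcal/mol at most; the order that is called in the gas phase, in 445 pairs, stands in the conductor-like model of acetonitrile in 388, is turned round in 1 and is too close to call in 56; this pair is one of those counted.

For a further pair of this class, the estimate of the gap in the conductor-like model of acetonitrile is the gap in the gas phase, to within 0.7 kcal/mol in eight cases of ten; a single barrier is another matter: its median move, 1.6 kcal/mol, is at least twice the gap's, 0.3 kcal/mol; none of these numbers says how accurate the continuum model is.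

With 0.8 kcal/mol, the move of this pair's gap lies beyond the 0.7 kcal/mol that eight of ten keep; the order of the two is too close to call in the gas phase and called in the conductor-like model of acetonitrile, with the trifluoromethyl member the lower.

How often such an estimate holds was counted on some computed cases of the class; for further cases it may hold less often.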